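The exam question: for `[CH2:9]=[NH+:8][CH2-:2].C/[CH:5]=[CH:6]/C1CCC1>>C[C@@H:5]1[CH2:9][NH:8][CH2:2][C@H:6]1C1CCC1`, what do the endo and exo paths look like at their transition states, and what barrier does each one have?

Two bonds have to be made, C9-C5 and C2-C6. None has to be broken outright: C5-C6 drops to a single bond, and C9-N8 drops to a single bond. In the dipole `[CH2:9]=[NH+:8][CH2-:2]`, N8 is the middle atom, with C9 and C2 as its two carbon ends; N8 bears a formal positive charge and C2 a formal negative one. In the alkene `C/[CH:5]=[CH:6]/C1CCC1`, C5 carries the methyl group and C6 carries the cyclobutyl ring. Reading the labels across the arrow, C9 joins C5 and C2 joins C6. The new ring of `C[C@@H:5]1[CH2:9][NH:8][CH2:2][C@H:6]1C1CCC1` then holds five atoms, in the sequence C5, C9, N8, C2, C6. N8 keeps its hydrogen, the formal charges are gone, and the cyclobutyl ring of four atoms stays intact as drawn.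

Both paths make these same two bonds and end in that same drawn product. They part by name alone: one is the endo path, the other the exo path. Two kinds of evidence serve for the geometry of each, distances and bond orders, and the bond orders are of Wiberg's kind, in the IAO basis, at B3LYP-D3(BJ)/def2-SVP. How long are the two new bonds at each transition state? Has one of them come further than the other? What barrier does each path have, and can a winner be named?

Take the endo path. Its optimised saddle point has C9-C5 at 2.45 Å and C2-C6 at 2.52 Å at the endo transition state. On the progress of these two bonds, C9-C5 and C2-C6 are about equally far along at the endo transition state. Now the exo path, whose saddle point has C9-C5 at 2.49 Å and C2-C6 at 2.46 Å at the exo transition state. For this structure, at the exo transition state, C2-C6 and C9-C5 are about equally far along.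

Next come the barriers. The setting, unless another is named: electronic energy, ωB97M-V/def2-TZVP//B3LYP-D3(BJ)/def2-SVP, the gas phase, with a barrier measured from the separated molecules. For the two paths, the barrier in electronic energy above the separated molecules at ωB97M-V/def2-TZVP//B3LYP-D3(BJ)/def2-SVP in the gas phase on the endo path, 1.9 kcal/mol, and that on the exo path, 1.6 kcal/mol, are about the same. As for the gap, the barrier in electronic energy above the separated molecules at ωB97M-V/def2-TZVP//B3LYP-D3(BJ)/def2-SVP in the gas phase of the exo path and that of the endo path lie 0.3 kcal/mol apart, which counts as about the same. On the verdict, the exo path and the endo path lie too close to name a winner. How much energy separates the two sides of the reaction? Here the reaction energy in electronic energy between the separate, relaxed molecules of the two sides at ωB97M-V/def2-TZVP//B3LYP-D3(BJ)/def2-SVP in the gas phase on the endo path, -72.2 kcal/mol, and that on the exo path, -72.2 kcal/mol, are about the same.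

What sets the two transition states apart? The answer goes one new bond at a time. For the bond at C5, C9-C5 at the exo transition state, 2.49 Å, is longer than that bond at the endo transition state, 2.45 Å. For the bond at C6, C2-C6 at the endo transition state, 2.52 Å, is longer than that bond at the exo transition state, 2.46 Å. Within the endo structure, C2-C6 at the endo transition state, 2.52 Å, is longer than C9-C5, 2.45 Å. Turning from distances to bond orders, the two paths are about the same in the share of its change in bond order that C9-C5 has made and the share of its change in bond order that C2-C6 has made, all at the transition state. Where does each transition state lie along its path? In the calculation, the transition state is early in both paths. Another pair of barriers belongs in the answer, and the barrier in electronic energy above the separated molecules at B3LYP-D3(BJ)/def2-SVP in the gas phase on the endo path, -0.4 kcal/mol, and that on the exo path, -0.7 kcal/mol, are about the same.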